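Here is today's problem. Take the step `C1OC[C:4]1=[N:3][OH:7]>>C1OC[C+:4]1[NH:3][O-:7]`, in which one hydrogen changes its place within a single molecule. How high is the barrier, and what are the lengths of N3-H7 and O7-H7 at the transition state? On the convention: energies are given in electronic energy at B97-D3/def2-mSVP in the gas phase, unless something else is named, and a barrier is counted from the reactant as the data set optimised it. The energies at B97-D3/def2-mSVP are those of the data set of Grambow, Pattanaik and Green; the set checked that the motion of the imaginary mode fits the bonds that change and reports no path followed down from the saddle point; bond orders, charges and any energy named at B3LYP-D3(BJ)/def2-SVP are ours, on the data set's geometries.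

Now the solution, and you begin with the drawn structures. In the reactant `[OH:7][N:3]=[C:4]1COC1` you see a four-membered ring holding one oxygen atom. Its carbon C4 carries a double bond to N3, N3 is bonded to O7, and O7 bears H7. In the product `[O-:7][NH:3][C+:4]1COC1` the same hydrogen sits on N3, O7 is drawn with a negative formal charge and C4 with a positive one. Which bonds change? O7-H7 breaks and N3-H7 forms. N3-C4 drops to a single bond in the drawing.

What kind of transition state is this? H7 is held between two atoms that are themselves bonded, so the reacting atoms H7, N3 and O7 form a ring of three atoms.

Where does H7 stand at the saddle point? For reference, the calculation gives O7-H7 measuring 0.98 Å in the reactant as the data set optimised it and N3-H7 measuring 1.05 Å in the product as the data set optimised it. At the saddle point itself it gives lengths of 1.13 Å for N3-H7 and 1.31 Å for O7-H7 at the transition state.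

How far has each bond come? You need a definition here: the bond orders are of Wiberg's kind, in the IAO basis and the charges are IAO charges, at B3LYP-D3(BJ)/def2-SVP on the data set's geometries. On that scale N3-H7 stands at 65% of its change in bond order at the transition state, and O7-H7 stands at 75% of its change in bond order. The calculation adds that on average the two forming and breaking bonds stand at 70% of their change in bond order, and the transition state is late. And the bond from N3 to C4, drawn single in the product? The calculation gives an N3-C4 bond order of 1.71 at the transition state.

Does the oxygen atom already carry extra negative charge? The calculation gives a charge of -0.42 e on O7 in the reactant as the data set optimised it, to set beside a charge of -0.54 e on O7 at the transition state.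

Is the stationary point a true saddle? It has a single imaginary frequency of 1857i cm-1.

Now the energies. How high is the climb? The calculation gives a barrier of 54.3 kcal/mol in electronic energy at B97-D3/def2-mSVP in the gas phase (above the reactant as the data set optimised it). Where does the product lie? It gives a reaction energy of 9.4 kcal/mol in electronic energy at B97-D3/def2-mSVP in the gas phase (between the two sides as the data set optimised them). And for the way back you have a reverse barrier of 44.9 kcal/mol in electronic energy at B97-D3/def2-mSVP in the gas phase (above the product as the data set optimised it).

Answer: a barrier of 54.3 kcal/mol in electronic energy at B97-D3/def2-mSVP in the gas phase (above the reactant as the data set optimised it); N3-H7 at 1.13 Å and O7-H7 at 1.31 Å at the transition state.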